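`COC(=O)[N:2]=[N+:7]=[N-:8].CCC(=O)[C:3](C)=[CH2:4]`

You asked me: when only one group on the alkene is swapped, which other quantity changes along with the barrier?

Start with the place that is swapped. The one position that varies is the group on C3, the alkene carbon that also bears a methyl group and is double-bonded to the methylene end, C4. Seven groups are tried there: propanoyl, (methoxycarbonyl)methyl, cyclobutyl, 1,3-dioxolan-2-yl, propyl, dimethoxymethyl and phenoxy. Everything else in the pair of molecules stays the same in all seven members.

Let us draw one member in full. With the propanoyl group, the azide is `COC(=O)[N:2]=[N+:7]=[N-:8]` and the alkene is `CCC(=O)[C:3](C)=[CH2:4]`. The azide carries a methoxycarbonyl group on N2, and its chain runs through N7 to the end nitrogen, N8. The whole step, as drawn, is `COC(=O)[N:2]=[N+:7]=[N-:8].CCC(=O)[C:3](C)=[CH2:4]>>CCC(=O)[C@@:3]1(C)[N:8]=[N:7][N:2](C(=O)OC)[CH2:4]1`.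

Read that drawing atom by atom. Two bonds form, N2-C4 and N8-C3. The two ends of the azide chain each take one alkene carbon, so a ring closes. In the product that ring is made of N2, N7, N8, C3 and C4: five atoms, three of them nitrogen. C4-C3 drops to a single bond, and N2-N7 drops to a single bond. All atoms of both molecules stay in the product. At the transition state the reacting atoms form a ring of five atoms, in each of the seven members. The varied group stays on C3 throughout, on the ring carbon bonded to N8.

Now sort the groups by the atom that touches C3. Six of the seven are joined through a carbon. The phenoxy group, in `[CH2:4]=[C:3](C)Oc1ccccc1`, is joined through an oxygen, and that oxygen carries the phenyl ring. Among the six, the propanoyl group puts a carbonyl carbon directly on C3. In the (methoxycarbonyl)methyl group, in `[CH2:4]=[C:3](C)CC(=O)OC`, a methylene stands between C3 and the ester carbonyl. The 1,3-dioxolan-2-yl group, in `[CH2:4]=[C:3](C)C1OCCO1`, and the dimethoxymethyl group, in `[CH2:4]=[C:3](C)C(OC)OC`, each put a carbon with two oxygens on C3, once inside a five-membered ring and once in an open group. The cyclobutyl group, in `C=C(C)C1CCC1`, and the propyl group, in `C=C(C)CCC`, hold only carbon and hydrogen, one as a ring of four carbons and one as an open chain.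

That leaves three questions open. How high is the climb for each member? How far have the two new bonds come at the transition state? And which quantity moves from member to member along with the climb?

Two conventions come before any number. Energies are given in electronic energy at ωB97M-V/def2-TZVP//B3LYP-D3(BJ)/def2-SVP in the gas phase and a barrier is counted from the separated molecules, unless something else is named. Charges are IAO charges and bond orders are Wiberg bond orders in the IAO basis, at B3LYP-D3(BJ)/def2-SVP.

Take one quantity at a time, and begin with the atom that carries the group, before any new bond has formed. In the calculation, in rising order of the charge on C3 at the reactant end of the path: the propanoyl member, -0.03 e; the 1,3-dioxolan-2-yl member, 0.00 e, and the dimethoxymethyl member, 0.00 e, about the same; the cyclobutyl member, 0.03 e, and the propyl member, 0.03 e, and the (methoxycarbonyl)methyl member, 0.04 e, about the same; the phenoxy member, 0.22 e. Now lay the barriers beside those charges: across the series the barrier in electronic energy above the separated molecules at ωB97M-V/def2-TZVP//B3LYP-D3(BJ)/def2-SVP in the gas phase goes up as the charge on C3 at the reactant end of the path goes up. Drawn as a line, a line through the 7 members gives the barrier in electronic energy above the separated molecules at ωB97M-V/def2-TZVP//B3LYP-D3(BJ)/def2-SVP in the gas phase a slope of 17.5 kcal/mol per e against the charge on C3 at the reactant end of the path, with r squared 0.84 and a scatter of 0.6 kcal/mol. Read that line as a statement on these seven members as a group.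

A test of such a line takes one member away and draws the line through the others. Here the member taken away is the one with oxygen on C3: a line against the charge on C3 at the reactant end of the path that was fitted without the phenoxy member puts the barrier in electronic energy above the separated molecules at ωB97M-V/def2-TZVP//B3LYP-D3(BJ)/def2-SVP in the gas phase of that member at 28.3 kcal/mol, which came out 4.5 kcal/mol too high.

Now the barriers themselves, member beside member, in the order in which the groups were named. For the two groups with a carbonyl in them, the calculation finds that the barrier in electronic energy above the separated molecules at ωB97M-V/def2-TZVP//B3LYP-D3(BJ)/def2-SVP in the gas phase for the (methoxycarbonyl)methyl member, 21.6 kcal/mol, is higher than that for the propanoyl member, 19.2 kcal/mol. The two ring groups come next: the barrier in electronic energy above the separated molecules at ωB97M-V/def2-TZVP//B3LYP-D3(BJ)/def2-SVP in the gas phase for the 1,3-dioxolan-2-yl member, 20.5 kcal/mol, is lower than that for the cyclobutyl member, 21.8 kcal/mol. Then the two open groups joined through carbon: the barrier in electronic energy above the separated molecules at ωB97M-V/def2-TZVP//B3LYP-D3(BJ)/def2-SVP in the gas phase for the propyl member, 21.8 kcal/mol, is higher than that for the dimethoxymethyl member, 19.6 kcal/mol. That leaves the group joined through oxygen: the highest barrier in electronic energy above the separated molecules at ωB97M-V/def2-TZVP//B3LYP-D3(BJ)/def2-SVP in the gas phase in the series is 23.8 kcal/mol, for the phenoxy member.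

How far have the two new bonds come at the transition state? The transition state is early in all seven members. Take N2-C4 by itself. In the optimised structures, in rising order of the length of N2-C4 at the transition state: the propanoyl member, 2.09 Å, and the phenoxy member, 2.10 Å, about the same; the (methoxycarbonyl)methyl member, 2.17 Å, and the 1,3-dioxolan-2-yl member, 2.17 Å, and the dimethoxymethyl member, 2.17 Å, and the cyclobutyl member, 2.18 Å, and the propyl member, 2.18 Å, about the same. Then N8-C3: in rising order of the length of N8-C3 at the transition state: the propyl member, 2.16 Å, and the (methoxycarbonyl)methyl member, 2.17 Å, and the 1,3-dioxolan-2-yl member, 2.17 Å, and the cyclobutyl member, 2.17 Å, and the dimethoxymethyl member, 2.18 Å, and the phenoxy member, 2.19 Å, about the same; the propanoyl member, 2.27 Å.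

Within a single member the pair can be read side by side. In the propanoyl case, N8-C3 at the transition state of the propanoyl member, 2.27 Å, is longer than N2-C4, 2.09 Å. In the phenoxy case, N8-C3 at the transition state of the phenoxy member, 2.19 Å, is longer than N2-C4, 2.10 Å. On bond progress, at the transition state of the phenoxy member, N2-C4 and N8-C3 are about equally far along.

Back to charge, now at the transition state, with C3 once more. In the computed structures, in rising order of the charge on C3 at the transition state: the propanoyl member, -0.06 e; the 1,3-dioxolan-2-yl member, -0.01 e, and the dimethoxymethyl member, -0.01 e, about the same; the cyclobutyl member, 0.02 e, and the (methoxycarbonyl)methyl member, 0.03 e, and the propyl member, 0.03 e, about the same; the phenoxy member, 0.21 e. Does that charge go along with the barrier here?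

Among the seven members, in every pair that differs in both, the lower barrier in electronic energy above the separated molecules at ωB97M-V/def2-TZVP//B3LYP-D3(BJ)/def2-SVP in the gas phase goes with the more negative charge on C3 at the transition state.

Now the other alkene carbon, C4. In the same structures, in rising order of the charge on C4 at the transition state: the phenoxy member, -0.28 e; the (methoxycarbonyl)methyl member, -0.23 e, and the cyclobutyl member, -0.23 e, and the dimethoxymethyl member, -0.23 e, and the propyl member, -0.23 e, and the 1,3-dioxolan-2-yl member, -0.22 e, about the same; the propanoyl member, -0.19 e. Does that charge go along with the barrier here?

Among the seven members, in every pair that differs in both, the lower barrier in electronic energy above the separated molecules at ωB97M-V/def2-TZVP//B3LYP-D3(BJ)/def2-SVP in the gas phase goes with the less negative charge on C4 at the transition state; in six further pairs the barrier differs though that charge does not.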